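A: Start with the ring as drawn, `O=[c:1]1oc[cH:6][nH:9]1`. It has five members. C1 bears the exocyclic oxygen and is bonded to a ring oxygen on one side and to N9 on the other. N9 already carries one hydrogen and is bonded directly to C6. C6 carries H6 and is doubly bonded to the other ring carbon, which is tied to the ring oxygen.

B: And the product?

A: `O=[C:1]1OC=[C-:6][NH2+:9]1`. H6 now stands on the nitrogen. C6-H6 breaks and N9-H6 forms. As drawn, N9 holds two hydrogens and a positive formal charge, and C6 holds a negative one. C6, N9 and H6 make up a ring of three atoms at the transition state.

B: What would one expect from that alone?

A: The forecaster reasoned that the lone pair of N9 is shared with the carbonyl at C1 and with the ring double bond, so that a second hydrogen on N9 would be costly. It thought the negative charge on C6 would find no group to spread into. The product should therefore be costly to reach, and the forecaster argued that this would push the transition state toward the product side.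

B: And the sequence of the two bonds?

A: The forecaster pictured H6 bridging C6 and N9 in a tight three-centre arrangement, and it expected the two changes to be inseparable. It expected a single smooth passage over one saddle. It judged that a shift between two directly bonded ring atoms should be among the hard elementary steps.

B: Conventions, then the path.

A: On the energies, what follows is electronic energy at B3LYP-D3(BJ)/def2-SVP in the gas phase wherever nothing else is named, with each barrier counted from the minimum at the reactant end of the path. On the bonds, bond orders are Wiberg bond orders in the IAO basis.

B: Where does H6 stand near the reactant end of the stretch?

A: The calculation gives this much: at 14% of the stretch of the path in which the bonds change the electronic energy at B3LYP-D3(BJ)/def2-SVP in the gas phase is 71.5 kcal/mol above the minimum at the reactant end of the path, with N9-H6 at 1.52 Å (bond order 0.09), C6-H6 at 1.16 Å (0.82).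

B: Next I would look for the top.

A: By the calculation, the transition state lies at 54% of the stretch of the path in which the bonds change. The climb comes out as a barrier of 94.7 kcal/mol in electronic energy above the minimum at the reactant end of the path at B3LYP-D3(BJ)/def2-SVP in the gas phase. On the same geometries, a second functional gives a barrier of 92.4 kcal/mol in electronic energy above the minimum at the reactant end of the path at ωB97M-V/def2-TZVP//B3LYP-D3(BJ)/def2-SVP in the gas phase.

B: How did the estimate of the height do?

A: On the height, the blind forecast of 68.0 kcal/mol for the barrier in electronic energy above the minimum at the reactant end of the path at B3LYP-D3(BJ)/def2-SVP in the gas phase came out 26.7 kcal/mol too low.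

B: And the place of the saddle?

A: On that, the blind forecast that the transition state would be late does not hold: judged by how far the bond changes have come, the transition state is central.

B: Now look at H6 past the top, with the carbon and the nitrogen both in view.

A: There the calculation finds that at 75% of the stretch of the path in which the bonds change the electronic energy at B3LYP-D3(BJ)/def2-SVP in the gas phase is 90.1 kcal/mol above the minimum at the reactant end of the path, with N9-H6 at 1.07 Å (bond order 0.70), C6-H6 at 1.55 Å (0.15).

B: Does the profile show anything besides the one saddle?

A: On the shape, the blind forecast that the path would run in one stage holds: the path runs in one stage.

B: That leaves the sequence of the two bonds to H6.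

A: On the sequence, the forecast that the two bonds would change together along the path is left without a verdict here.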